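What has to happen to the bonds on the way through `NC(=O)c1c[cH:10][cH:1][cH:8][c:11]1[O:4][CH2:9][CH:5]=[CH2:7]>>NC(=O)C1=C[CH:10]=[CH:1][C@H:8]([CH2:7][CH:5]=[CH2:9])[C:11]1=[O:4]`?

The bond C8-C7 has to be made and the bond O4-C9 has to be broken. As drawn, from left to right, this step is a Claisen-type [3,3]-sigmatropic rearrangement of an allyl vinyl or allyl aryl ether, sulfide or amine. The reactant `[CH2:7]=[CH:5][CH2:9][O:4][c:11]1[cH:8][cH:1][cH:10]cc1C(N)=O` is an allyl ether of a benzene ring: O4 joins the ring carbon C11 to the methylene C9. C9 is bonded to C5, which carries one hydrogen and a double bond to the methylene end C7. One ring neighbour of C11 is C8, which carries a hydrogen; the other ring neighbour carries a carboxamide group. The product `[CH2:9]=[CH:5][CH2:7][C@H:8]1[CH:1]=[CH:10]C=C(C(N)=O)[C:11]1=[O:4]` is a six-membered ring ketone with C11 as its carbonyl carbon. C8 is a stereocentre there, holding its hydrogen and an allyl chain that runs through C7 and C5 to C9. C11-O4 rises to a double bond, and C9-C5 rises to a double bond. C5-C7 drops to a single bond, and C8-C11 and C8-C1 each drop to a single bond. C1-C10 rises to a double bond, and the carboxamide group sits on the other double bond of the ring.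

The barriers told here are electronic energies, all at B3LYP-D3(BJ)/def2-SVP; nothing was optimised in a solvent model: the gas-phase geometries are kept, and the energy in such a model is computed on them as they are; a barrier is counted from the reactant at its lowest located minimum. From the gas phase to a conductor-like polarizable continuum model of acetonitrile this step's barrier goes from 28.7 kcal/mol to 28.1 kcal/mol: the change of medium shifts the barrier by -0.6 kcal/mol. Taking the 2,229 counted steps of the class together, the shifts centre on a median of -1.2 kcal/mol, with eight of ten inside -2.1 kcal/mol to -0.2 kcal/mol; this step is one of the counted; it lies within that span. Should a further step of the class come up, take 1.2 kcal/mol off the value in the gas phase, and the result estimates that step's barrier in the conductor-like model of acetonitrile; the margin that goes with the estimate is 1.0 kcal/mol, the span's greatest distance from the median; the margin is on the shift alone, not on how true the continuum model is; at 1.0 kcal/mol the margin is over half of the median's 1.2 kcal/mol: the rule says which way the barrier shifts rather than how far. This step's barrier by the rule is 28.7 kcal/mol less 1.2 kcal/mol, which is 27.5 kcal/mol, while the conductor-like model of acetonitrile gives 28.1 kcal/mol, so that 0.6 kcal/mol lies between the two, inside the margin; the barrier in the gas phase, left as it is, lies just as far from the value computed in the conductor-like model of acetonitrile, 0.6 kcal/mol.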